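Start with the two drawn partners. The diene `[CH2:4]=[CH:1][C:10](=[CH2:2])F` carries a fluorine on C10, one of its two inner carbons, while C1 next to it bears only hydrogen, and both ends, C4 and C2, are plain methylene groups. The alkene `C[N:8](C)/[CH:3]=[CH:5]/C=O` has a dimethylamino group on C3, through N8, and an aldehyde group on C5. To reach `C[N:8](C)[C@H:3]1[CH2:2][C:10](F)=[CH:1][CH2:4][C@@H:5]1C=O`, C4-C5 forms and C2-C3 forms, which closes a six-membered carbon ring with the amino and aldehyde groups on neighbouring ring carbons. C4-C1, C10-C2 and C5-C3 each drop to a single bond, and C1-C10 rises to a double bond that keeps the fluorine. The saddle point located is the exo one, with the diene s-cis.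

How high is the climb, and which of the several ways of quoting it is meant? One convention comes before any number: what follows is electronic energy at ωB97M-V/def2-TZVP on geometries from B3LYP-D3(BJ)/def2-SVP in the gas phase wherever nothing else is named, with each barrier counted from the separated molecules. On those terms the calculation finds a 24.2 kcal/mol barrier in electronic energy above the separated molecules at ωB97M-V/def2-TZVP//B3LYP-D3(BJ)/def2-SVP in the gas phase.

What does each correction do to that figure? With vibrations in their ground state counted in, going from electronic energy to electronic energy with zero-point energy at B3LYP-D3(BJ)/def2-SVP in the gas phase raises the barrier, counted from the separated molecules, by 1.7 kcal/mol. The enthalpy of activation is the heat content of the transition state set against that of the starting materials, thermal energy included. For this step, going from electronic energy to enthalpy at B3LYP-D3(BJ)/def2-SVP in the gas phase moves the barrier, counted from the separated molecules, by 0.7 kcal/mol, which counts as about the same. The free energy is the next kind, and the result there is a 40.2 kcal/mol barrier in free energy (harmonic, 1 atm) above the separated molecules at ωB97M-V/def2-TZVP//B3LYP-D3(BJ)/def2-SVP in the gas phase. With the low modes handled after Grimme, the same saddle point shows a 40.3 kcal/mol barrier in free energy (low modes after Grimme, 1 atm) above the separated molecules at ωB97M-V/def2-TZVP//B3LYP-D3(BJ)/def2-SVP in the gas phase. Changing the standard state leaves a 38.3 kcal/mol barrier in free energy (harmonic, 1 M) above the separated molecules at ωB97M-V/def2-TZVP//B3LYP-D3(BJ)/def2-SVP in the gas phase.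

From where is the count taken? The two partners also form a complex on the way in, and from that starting point the same saddle point stands as a 29.0 kcal/mol barrier in electronic energy above the complex of the two partners at ωB97M-V/def2-TZVP//B3LYP-D3(BJ)/def2-SVP in the gas phase. In free energy the corresponding value is a 33.6 kcal/mol barrier in free energy (harmonic, 1 atm) above the complex of the two partners at ωB97M-V/def2-TZVP//B3LYP-D3(BJ)/def2-SVP in the gas phase. How far apart do the two zeros lie on the geometry level itself? There, counted from the complex of the two partners the barrier in electronic energy at B3LYP-D3(BJ)/def2-SVP in the gas phase is 7.4 kcal/mol higher than counted from the separated molecules. The depth of the complex is no sharp number here: in a double-zeta basis close partners borrow each other's basis functions, and that lowers both the complex and the transition state by a few kcal/mol against the separated molecules.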